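The forecaster could see the drawn structures, the list of bonds that change, and the level and medium of the calculation; no energy, length or bond order from the calculation was in view. The starting material is `CCC(O)(O)NC=O`, and the labelled reaction is `CC[C:7](O)([OH:8])[NH:3][CH:9]=[O:4]>>CC[C:7](O)=[O:8].[H]/[N:3]=[CH:9]/[OH:4]`. C7 carries an ethyl group, two hydroxyl groups and the nitrogen N3, and N3 in turn carries the formyl group with C9 and O4. On the product side stand the acid `CC[C:7](=[O:8])O` and the fragment `[H]/[N:3]=[CH:9]/[OH:4]`. For that to happen, C7-N3 breaks, O8-H8 breaks and O4-H8 forms, and the reacting atoms form a ring of six atoms at the transition state.

From these structures the forecaster reasoned that the proton would have to travel along a bent path inside the ring while the bond from carbon to nitrogen stretches. It reasoned further that the fragment leaving would be a poorer tautomer than the amide from which it comes, and both points were expected to make the collapse demanding. Against that, the forecaster judged the formyl group on nitrogen to make N3 a reasonably good leaving group, which should keep the climb under that of expelling a plain amine. For the geometry, the forecaster pictured the bond from C7 to N3 stretched clearly beyond a normal single bond, and the proton was expected to sit between the two oxygen atoms. The forecaster thought that bond breaking and proton transfer would both stand near their midpoint, so it expected a central transition state.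

Now to the optimised saddle point, which has a single imaginary frequency of 755i cm-1. The bond from carbon to nitrogen starts with a C7-N3 distance of 1.49 Å at the reactant end of the path, and the saddle point shows a C7-N3 distance of 1.86 Å at the transition state. On this length, the forecast of 1.95 Å for C7-N3 is 0.09 Å longer than the calculated value and counts as a hit. The hydroxyl proton begins with an O8-H8 distance of 0.98 Å at the reactant end of the path and is found with an O8-H8 distance of 1.30 Å at the transition state. The forecast of 1.20 Å for O8-H8 is 0.10 Å shorter than the calculated value and counts as a hit. On the other side of the proton, O8-H8 at the transition state, 1.30 Å, is longer than O4-H8, 1.13 Å.

How far has each bond come? A word on the bookkeeping: charges are IAO charges and bond orders are Wiberg bond orders in the IAO basis, at B3LYP-D3(BJ)/def2-SVP. By that count O4-H8 has covered 65% of the way to its product bond order at the transition state, and O8-H8 has covered 64% of the way to its product bond order. For the third bond, C7-N3 has covered 47% of the way to its product bond order. Over the whole set, on average the three forming and breaking bonds stand at 59% of their change in bond order, and the calculation assigns a synchronicity of 0.90 at the transition state. Regarding where the saddle point lies along the way, the blind forecast that the transition state would be central holds: this is a central transition state.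

That leaves the height of the climb. For the energies, the level is ωB97M-V/def2-TZVP//B3LYP-D3(BJ)/def2-SVP in the gas phase and the energies are given in electronic energy, unless something else is named; a barrier is counted from the minimum at the reactant end of the path. The two ends of the path are separated by a reaction energy of 2.4 kcal/mol in electronic energy between the minima at the two ends of the path at ωB97M-V/def2-TZVP//B3LYP-D3(BJ)/def2-SVP in the gas phase. With three functionals tried on one set of geometries, keeping the structures of the saddle point and of the minima on both sides as B3LYP-D3(BJ)/def2-SVP gave them, the barrier in electronic energy above the minimum at the reactant end of the path in the gas phase is 17.2 kcal/mol at B3LYP-D3(BJ)/def2-SVP, 19.3 kcal/mol at M06-2X/def2-TZVP and 19.5 kcal/mol at ωB97M-V/def2-TZVP. Set against that figure, the blind forecast of 28.0 kcal/mol for the barrier in electronic energy above the minimum at the reactant end of the path at ωB97M-V/def2-TZVP//B3LYP-D3(BJ)/def2-SVP in the gas phase lies 8.5 kcal/mol over the calculated value.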